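`CC(C)/[CH:1]=[S+:8]/[O-:7].C[C:5](C1CC1)=[CH2:6]>>CC(C)[C@H:1]1[S:8][O:7][C@:5](C)(C2CC2)[CH2:6]1`

`CC(C)/[CH:1]=[S+:8]/[O-:7].C[C:5](C(F)F)=[CH2:6]>>CC(C)[C@@H:1]1[S:8][O:7][C@@:5](C)(C(F)F)[CH2:6]1`

The two reactions drawn here belong to one class: read from left to right, each is a 1,3-dipolar cycloaddition of a sulfine (a thiocarbonyl oxide) to an alkene.

The single change between the two structures is the group on C5: a cyclopropyl group in the cyclopropyl member, a difluoromethyl group in the difluoromethyl member. In the cyclopropyl group, a three-membered carbon ring is attached to C5 through one of its carbons; in the difluoromethyl group, the carbon attached to C5 bears two fluorines and one hydrogen. Everything else is common to both members. The sulfine carries an isopropyl group and one hydrogen on C1, which is doubly bonded to S8; S8 bears a formal positive charge, and O7, bonded to S8, bears a formal negative charge. The alkene has a methylene end, C6, doubly bonded to C5, and C5 also holds a methyl group. Two bonds form: C1-C6 and O7-C5. No bond breaks as drawn: C1-S8 drops to a single bond, and C6-C5 drops to a single bond. The changed group sits directly on an atom that gains a bond. Each product is a neutral five-membered ring running through C1, S8, O7, C5 and C6, in which C5 bears O7, C6, the methyl group and the changed group, and C1 bears the isopropyl group.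

A barrier means, for both members, the height above the separated molecules; every barrier below is computed at B3LYP-D3(BJ)/def2-SVP in the gas phase; no structure is optimised anew for the other kind of energy: geometries and harmonic frequencies are those of B3LYP-D3(BJ)/def2-SVP; two barriers that lie 1.0 kcal/mol or less apart count as too close to call; a free energy here means 298.15 K and an ideal gas at 1 atm for every molecule; the free energy, unlike the electronic energy, counts that two separate molecules give up free motion to reach one saddle point.

The cyclopropyl member's barrier stands at 6.0 kcal/mol and the difluoromethyl member's at 4.8 kcal/mol in electronic energy: the difluoromethyl member has the lower barrier, by 1.2 kcal/mol.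

In free energy one finds a barrier of 20.3 kcal/mol for the cyclopropyl member and of 19.4 kcal/mol for the difluoromethyl member, a gap of 0.9 kcal/mol: too close to call.

Between electronic energy and free energy the two barriers move by +14.3 kcal/mol (the cyclopropyl member) and +14.6 kcal/mol (the difluoromethyl member): the gap (the difluoromethyl member's barrier less the cyclopropyl member's) goes from -1.2 kcal/mol to -0.9 kcal/mol and so moves by 0.3 kcal/mol.

For the 436 pairs counted in this class, which 356 reactions make up, the same change of the kind of energy moves a barrier by 14.8 kcal/mol in the median and a pair's gap by 0.4 kcal/mol, sizes without sign; eight of ten gaps move by 0.8 kcal/mol or less; the order that is called in electronic energy, in 297 pairs, stands in free energy in 245, is turned round in none and is too close to call in 52; this pair is among those counted.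

Should a further pair of this class come up, take the gap in electronic energy as the estimate of the gap in free energy, usually to within 0.8 kcal/mol; a single barrier is another matter: its median move, 14.8 kcal/mol, is at least twice the gap's, 0.4 kcal/mol; these numbers leave aside how near the harmonic treatment comes to the truth.

Worked on this pair: a move of 0.3 kcal/mol, within the allowance of 0.8 kcal/mol; and the order that is called in electronic energy cannot be called in free energy.

How often such an estimate holds was counted on some computed cases of the class; for further cases it may hold less often.

The def2-SVP basis is too small for the bonds of oxidised sulfur. Outside that comparison, on the same geometries, the more reliable ωB97M-V/def2-TZVP gives electronic barriers of 16.5 kcal/mol for the cyclopropyl member and 16.3 kcal/mol for the difluoromethyl member. By those values the two barriers are too close to rank.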